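Where along its path does the saddle point of this step lie, and where does that place it among the steps of its class?

Start with what sits on and next to the reacting atoms, reading it from the reaction as drawn: `F[C:6]1=[CH:10][CH2:8][CH2:12][CH:7]=[CH:1]1.CN1C(=O)[CH:11]=[CH:9]C1=O>>F[c:6]1[cH:10][cH:8][cH:12][cH:7][cH:1]1.CN1C(=O)[CH2:11][CH2:9]C1=O`. The step drawn here, read from left to right, is a transfer of two hydrogens from a dihydroarene to an alkene, drawn as one step.

Take the dihydroarene first, `F[C:6]1=[CH:10][CH2:8][CH2:12][CH:7]=[CH:1]1`. It is a six-membered ring of carbon atoms, and its reacting atoms are C8 and C12, two neighbouring ring carbons. Each is a methylene group. H8 is the named hydrogen on C8, and H12 is the named hydrogen on C12. Each of these two carbons has a doubly bonded carbon as its other ring neighbour: C10 next to C8, and C7 next to C12. C10 is double-bonded to C6, and C7 is double-bonded to C1. The ring carries one substituent, a fluorine atom on C6. C10 stands between that fluorine-bearing carbon and C8, while C1 and C7 stand between it and C12. As drawn, then, the two methylene groups have different surroundings.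

Now the alkene, `CN1C(=O)[CH:11]=[CH:9]C1=O`. It is a five-membered ring with one nitrogen atom, and that nitrogen bears a methyl group and stands between two carbonyl groups. The reacting atoms are C11 and C9, joined by a double bond. Each bears one hydrogen and is bonded to a carbonyl carbon, so the two alkene carbons have the same groups beside them as drawn.

Next, the bonds. Two bonds form, H8-C11 and H12-C9. Two bonds break, H8-C8 and C12-H12. H8 thus passes from C8 to C11, and H12 passes from C12 to C9. In the alkene, C11-C9 drops to a single bond, which gives the saturated ring of `CN1C(=O)[CH2:11][CH2:9]C1=O`, where C11 and C9 are both methylene groups. The six-membered ring becomes the benzene ring of `F[c:6]1[cH:10][cH:8][cH:12][cH:7][cH:1]1`, with the fluorine still on C6. In that ring, C8-C12, C8-C10, C12-C7 and C1-C6 gain double-bond character, and C7-C1 and C6-C10, drawn double in the reactant, become bonds of the benzene ring.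

Energies are electronic, at B3LYP-D3(BJ)/def2-SVP in the gas phase, counted from the complex of the two partners; how far a bond has come means the share made of its change in Wiberg bond order between the path's two ends. 24.7 kcal/mol up to the saddle point, -42.2 kcal/mol from end to end of the path. The saddle point has H8-C11 at 1.48 Å (bond order 0.36), H12-C9 at 1.49 Å (bond order 0.35), H8-C8 at 1.30 Å (bond order 0.54) and C12-H12 at 1.29 Å (bond order 0.55). 40%: so far, on the mean, the four forming and breaking bonds have come at the saddle point; over 33 steps of the class, computed alike, the median is 40%, and the middle eight tenths run from 39% to 41%: this step lies at that median. Cut in two at their median reaction energy, -39.0 kcal/mol, these steps stand so: the more downhill half has its saddle points at a median of 40%, the other half at 41%: within a point of each other: in this class the two halves do not part; this step is of the more downhill half. Three classes, computed alike and ordered by their median reaction energies, each with that median and, behind it, the median of how far the bonds have come at its saddle points: this step's class, 33 steps: -39.0 kcal/mol, 40%; a 1,3-dipolar cycloaddition of a nitrile sulfide to a carbonyl group, 56 steps: -23.5 kcal/mol, 32%; a [3,3]-sigmatropic shift of an allylic azide (Winstein rearrangement), 47 steps: +3.7 kcal/mol, 53%. Eight of ten or more of the steps of this step's class keep within one point of its median; allow for as much on a next step of the class. This step's barrier is better taken from ωB97M-V/def2-TZVP, which on the same geometries gives 33.4 kcal/mol. At ωB97M-V/def2-TZVP the median reaction energy for the 1,3-dipolar cycloaddition of a nitrile sulfide to a carbonyl group would be about -36 kcal/mol in place of -23.5 kcal/mol.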